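`CCC(=O)/[C:7](C)=[S+:3]/[O-:8].CS[CH:9]=[CH2:1]`

I start with what is drawn. On one side I see the sulfine carbon, C7. It carries a methyl group and a carbonyl group, and that carbonyl group ends in an ethyl group. C7 is double-bonded to S3. S3 bears a formal positive charge, and O8, bonded to S3, bears a formal negative charge. On the other side I see an alkene. C9 carries a methylthio group, and C1 is the methylene end. The step as drawn is `CCC(=O)/[C:7](C)=[S+:3]/[O-:8].CS[CH:9]=[CH2:1]>>CCC(=O)[C@@:7]1(C)[S:3][O:8][CH2:1][C@H:9]1SC`.

The step drawn here, read from left to right, is a 1,3-dipolar cycloaddition of a sulfine (a thiocarbonyl oxide) to an alkene. This sulfine has two forms, and this step starts from the one with the larger group on carbon across from the oxygen; its barrier and reaction energy count from that form alone.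

Now I read the bonds off the drawing. Two bonds form: C7-C9 and O8-C1. C7-S3 drops to a single bond, and C9-C1 drops to a single bond. The drawn product holds a five-membered ring, and I walk round it: C7, S3, O8, C1, C9, and back to C7. C7 keeps its methyl group and its carbonyl group on that ring, and C9 keeps its methylthio group. C7 and C9 are both drawn as stereocentres.

Next, the shape of the saddle point. There the reacting atoms form a ring of five atoms. It is endo: the methylthio group on the alkene points to the side of the dipole's middle atom. It is also s-trans: the oxygen of the carbonyl group on C7 lies on the side of its bond to C7 away from the double bond C7-S3.

I fix my terms now. The setting, unless another is named: electronic energy, B3LYP-D3(BJ)/def2-SVP, the gas phase, with a barrier measured from the complex of the two partners. The charges are IAO charges and the bond orders are of Wiberg's kind, in the IAO basis.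

How far apart do C7 and C9 stand at a point on the climb, and O8 and C1? 26% into the stretch of the path in which the bonds change, the electronic energy at B3LYP-D3(BJ)/def2-SVP in the gas phase stands at 15.8 kcal/mol above the complex of the two partners; C7-C9 is 2.61 Å long (bond order 0.12), O8-C1 is 2.17 Å long (0.20).

How high is the barrier to forming C7-C9 and O8-C1? The calculation gives a barrier of 20.7 kcal/mol at B3LYP-D3(BJ)/def2-SVP in the gas phase, in electronic energy, above the complex of the two partners. Beside it stands a barrier of 30.1 kcal/mol at ωB97M-V/def2-TZVP//B3LYP-D3(BJ)/def2-SVP in the gas phase, in electronic energy, above the complex of the two partners.

Where does the transition state lie on the path? 46% of the stretch of the path in which the bonds change lies before the transition state. Judged by how far the bond changes have come, the transition state is early. Along the path the bonds change in one stage.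

I go back to C7-C9 and O8-C1. 77% into the stretch of the path in which the bonds change, the electronic energy at B3LYP-D3(BJ)/def2-SVP in the gas phase stands at 2.7 kcal/mol above the complex of the two partners; C7-C9 is 2.10 Å long (bond order 0.66), O8-C1 is 1.53 Å long (0.88).

The point at 77% of that stretch is not the path's end: its energy stands 29.4 kcal/mol above the minimum at the product end of the path. The step comes out with a -26.7 kcal/mol reaction energy at B3LYP-D3(BJ)/def2-SVP in the gas phase, in electronic energy, between the minima at the two ends of the path. Oxidised sulfur needs a larger basis than def2-SVP. This step's reaction energy is better taken from ωB97M-V/def2-TZVP, which on the same geometries gives -23.9 kcal/mol.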